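`COc1ccc([C:7](COc2ccccc2Br)=[O:4])c(OC)c1.[IrH+:3]<-1<-2<-3<-45(<-[NH:1](C)CC[O:6]5)<-[c]5([c-]4(C)[c]1([c]2(C)[c]35C)C)C`

The organic partner is an aryl ketone, and the drawing gives it no bond to iridium: C7 carries O4, a dimethoxyphenyl ring and a methylene group, and that methylene group is bonded to the oxygen of a bromophenoxy group. On the dimethoxyphenyl ring, one methoxy group sits ortho to C7 and the other para; on the phenoxy ring, bromine sits ortho to the ether oxygen. The whole step is `COc1ccc([C:7](COc2ccccc2Br)=[O:4])c(OC)c1.[IrH+:3]<-1<-2<-3<-45(<-[NH:1](C)CC[O:6]5)<-[c]5([c-]4(C)[c]1([c]2(C)[c]35C)C)C>>COc1ccc([C@@H:7](COc2ccccc2Br)[OH:4])c(OC)c1.[Ir+:3]1<-2<-3<-4<-5([O:6]CC[N:1]1C)<-[c]1([c]2([c]5([c-]4([c]13C)C)C)C)C`. OrbMol v2 (a neural network potential) gave both energies and geometries. An arrow in the drawing marks a ligand atom that lends electrons to the metal, and neighbouring carbons with arrows are held side-on as one unit. In the starting complex Ir3 carries pentamethylcyclopentadienyl and an amino alkoxide. Within the amino alkoxide, N1 carries a methyl group and an ethylene bridge leading to O6, and the atoms N1 and O6 together close a chelate ring on Ir3. The whole is neutral, as the charges drawn on the metal and on its ring cancel. At the start and at the end the two drawn molecules form a single complex. By the drawing, C7-H3 and O4-H1 form while Ir3-H3 and N1-H1 break. The organic product is a secondary alcohol with a stereocentre at C7, while its aryl groups, ether link and bromine stay as they were. The change drawn is a transfer of two hydrogens, one from iridium and one from nitrogen, to a carbonyl group. The drawing leaves several matters open. Do H3 and H1 leave together, or does one lead? Is the path of H1 from N1 to O4 straight? How far has the carbonyl group changed by the saddle point? Does the chelate ring tighten around iridium as the hydrogens depart? How much energy does the passage cost, and where does the final form lie relative to the start? The geometry takes up these matters first. In the starting form Ir3-H3 is 1.59 Å, at the top of the barrier 1.94 Å, and N1-H1 is 1.02 Å in the starting form and 1.14 Å at the top of the barrier. The hydride still bridges metal and carbon at the saddle point, nearer to carbon, while the proton is on the move. At the top of the barrier the angle N1-H1-O4 comes to 169°. The saddle-point length of O4-H1 is left out, as the method fixes it less well. In the starting form O4-C7 is 1.22 Å, at the top of the barrier 1.33 Å, in the final form 1.42 Å. Ir3-N1 moves from 2.15 Å in the starting form to 2.11 Å at the top of the barrier and to 1.98 Å in the final form. Ir3-O6 reads 2.01 Å at the top of the barrier, against 2.10 Å in the starting form and 1.97 Å in the final form. C7-H3 moves from 1.21 Å at the top of the barrier to 1.10 Å in the final form, and O4-H1 is 0.98 Å in the final form. The energies complete the account. OrbMol v2 approximates ωB97M-V/def2-TZVPD, and a small network trained at this level on like steps corrected the electronic energies. Electronic energies contain no zero-point energy, and a hydrogen moves in this step. Gas-phase electronic energy is meant, measured from the starting form. This step has a 17.8 kcal/mol barrier. A single conformer and arrangement of the partners was followed, and a lower one may exist. The second minimum sits 4.6 kcal/mol above the first, which leaves 13.2 kcal/mol for the reverse step. Just this one step of the cycle was calculated.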